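Which groups sit on the reacting atoms in `Fc1ccc([C:4]#[N+:7][O-:2])cc1.C/[CH:5]=[CH:1]/Br>>C[C@@H:5]1[C:4](c2ccc(F)cc2)=[N:7][O:2][C@H:1]1Br`? As drawn, from left to right, this step is a 1,3-dipolar cycloaddition of a nitrile oxide to an alkene.

In the nitrile oxide `Fc1ccc([C:4]#[N+:7][O-:2])cc1`, C4 carries a para-fluorophenyl group and is triply bonded to N7. N7 bears a positive formal charge and is bonded to O2, which bears a negative formal charge. In the alkene `C/[CH:5]=[CH:1]/Br`, C5 carries a methyl group and a hydrogen, and C1 carries a bromine and a hydrogen. The methyl group and the bromine stand trans across the C5-C1 double bond.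

What do the two molecules become? They join into one product, `C[C@@H:5]1[C:4](c2ccc(F)cc2)=[N:7][O:2][C@H:1]1Br`, a five-membered ring made up of C1, O2, N7, C4 and C5. C5 and C1 are drawn as stereocentres, each with a defined configuration.

Which bonds are new on the product side? C4-C5 forms and O2-C1 forms, and these two new bonds close the ring.

Is any bond gone? As drawn, none is. C5-C1 drops to a single bond. C4-N7, triple in the nitrile oxide, is drawn double in the product.

What becomes of the formal charges? Those on N7 and O2 are gone from the drawing of the product.

Both levels are run on one set of geometries, from B3LYP-D3(BJ)/def2-SVP; reaction energies are differences between the separate, relaxed molecules of the two sides; electronic energies in the gas phase are used throughout. For this step the calculation gives a reaction energy of -45.7 kcal/mol at B3LYP-D3(BJ)/def2-SVP and of -41.9 kcal/mol at B3LYP-D3(BJ)/def2-TZVP: the reaction energy shifts by +3.8 kcal/mol. Among the 1,539 steps counted for this class, the shift has a median of +4.4 kcal/mol, eight of ten from +3.3 kcal/mol to +5.6 kcal/mol; this step, one of those counted, lies inside that span. With a further step of this class in hand, the estimate of the reaction energy at B3LYP-D3(BJ)/def2-TZVP is the value at B3LYP-D3(BJ)/def2-SVP plus 4.4 kcal/mol, allowing 1.2 kcal/mol, that span's farthest reach from its median; the margin tells how well the one level can stand in for the other in this class, not how accurate either is. This step by the rule: -45.7 kcal/mol plus 4.4 kcal/mol comes to -41.3 kcal/mol; the value computed at B3LYP-D3(BJ)/def2-TZVP is -41.9 kcal/mol; the difference, 0.6 kcal/mol, is inside the margin. With the geometries unchanged, a better level, ωB97M-V/def2-TZVP, gives this step a reaction energy of -52.4 kcal/mol.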